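The forecaster could see the structures, the bonds that change, the level and the medium; it could see no number of the calculation.

The step in question is `CN(C)C(=O)[N-:9]/[N+:4](C)=[N:6]/C.FC(F)(F)[C:3]#[CH:7]>>CN(C)C(=O)[N:9]1[N:4](C)[N:6](C)[CH:7]=[C:3]1C(F)(F)F`. The step drawn here, read from left to right, is a 1,3-dipolar cycloaddition of an azimine to an alkyne. Partner A is `C/[N:6]=[N+:4](\C)[N-:9]C(=O)N(C)C`, which bears N4, N6 and N9, and partner B is `[CH:7]#[C:3]C(F)(F)F`, which bears C3 and C7.

What do the drawings themselves say? In partner A, N9 carries the negative formal charge and a dimethylcarbamoyl group, N4 carries the positive formal charge and a methyl group, and N6 carries a methyl group. In partner B, C3 bears the trifluoromethyl group and C7 bears the hydrogen. Two bonds form, N6-C7 and N9-C3, and they close a ring of five atoms. N6-N4 drops to a single bond, and C7-C3 drops to a double bond.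

What height of barrier should follow from these structures? The forecaster reasoned that the trifluoromethyl group would make the alkyne electron-poor and that the nitrogen chain would be electron-rich. It thought the carbonyl group on N9 would temper that end of the chain. It expected two costs in the barrier: the alkyne would have to bend, and the conjugation of the carbonyl group on N9 would be partly sacrificed.

How should the two forming bonds differ? The forecaster judged C7 to be the more exposed and the more electrophilic of the two alkyne carbons. It reasoned that N6, with only a methyl group, should reach C7 easily, so N6-C7 should be the more advanced bond. C3 and N9 should come together less readily, since each carries a large group, and that bond was expected to stay the longer one.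

What should the saddle point look like as a whole? The forecaster pictured both forming bonds still long and the alkyne only partly bent. It concluded that the transition state would be central.

Now the calculation, beginning with the overall course of the step. The path has a single stage.

The next question is how high the climb stands. The level is M06-2X/def2-TZVP//B3LYP-D3(BJ)/def2-SVP in the gas phase and the energies are given in enthalpy, unless something else is named; a barrier is counted from the separated molecules. Between the two sides of the equation lies a reaction energy of -55.6 kcal/mol in enthalpy between the separate, relaxed molecules of the two sides at M06-2X/def2-TZVP//B3LYP-D3(BJ)/def2-SVP in the gas phase. For the climb itself, the calculation finds a 13.1 kcal/mol barrier in enthalpy above the separated molecules at M06-2X/def2-TZVP//B3LYP-D3(BJ)/def2-SVP in the gas phase. The blind forecast of 17.0 kcal/mol for the barrier in enthalpy above the separated molecules at M06-2X/def2-TZVP//B3LYP-D3(BJ)/def2-SVP in the gas phase came out 3.9 kcal/mol too high.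

How close have the reacting atoms come at the saddle point? The optimised structure has N6-C7 at 1.98 Å at the transition state. The forecast of 2.15 Å for N6-C7 came out 0.17 Å too long.

On the side of the trifluoromethyl group, the same structure has N9-C3 at 2.32 Å. The forecast of 2.35 Å for N9-C3 came out 0.03 Å too long, which counts as a hit.

In the finished ring, the two new bonds stand as N6-C7 at 1.38 Å at the product end of the path and N9-C3 at 1.43 Å.

Which way does charge pass between the partners? The gap from the HOMO of partner B to the LUMO of partner A at B3LYP-D3(BJ)/def2-SVP, 7.2 eV, is larger than the gap from the HOMO of partner A to the LUMO of partner B at B3LYP-D3(BJ)/def2-SVP, 5.7 eV. Bond orders are Wiberg bond orders in the IAO basis and charges are IAO charges, at B3LYP-D3(BJ)/def2-SVP. Across the pair, partner A has given up 0.13 e of charge at the transition state, and partner B has taken up 0.13 e of charge at the transition state.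

How far have the bonds come on their way to the ring? The saddle point carries a bond order of 0.42 for N6-C7 at the transition state and a bond order of 0.24 for N9-C3. The three bonds of the original frameworks stand at a bond order of 1.31 for N6-N4, a bond order of 2.44 for C7-C3 and a bond order of 1.32 for N4-N9. N6-C7 has covered 35% of the way to its product bond order, and N9-C3 has covered 23% of the way to its product bond order. On average the two forming bonds stand at 29% of their change in bond order. The blind forecast that the transition state would be central does not hold: the saddle point is early.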